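`CC(=O)Oc1ccccc1-[n:4]1[n:7][n:6][c:3](C)[n:9]1>>CC(=O)Oc1ccccc1[N-:4][N+:9]#[C:3]C.[N:7]#[N:6]`

`C[c:3]1[n:6][n:7][n:4](-c2ccccc2[N+](=O)[O-])[n:9]1>>C[C:3]#[N+:9][N-:4]c1ccccc1[N+](=O)[O-].[N:6]#[N:7]`

The pair shown is made of two reactions of a single class: from left to right as drawn, a loss of dinitrogen from a 2-substituted tetrazole to a nitrile imine each time.

The acetoxy member and the nitro member differ in one group: an acetoxy group in the acetoxy member, a nitro group in the nitro member. The left-hand side of each reaction holds a single molecule, a benzene ring joined through a ring nitrogen to a five-membered tetrazole ring. In the tetrazole, the ring atoms are linked in the sequence N4, N7, N6, C3, N9 and on to N4 again; N4 carries the benzene ring and C3 carries a methyl group. The right-hand side of each reaction holds two molecules. One is dinitrogen, made of N7 and N6. The other is the nitrile imine, an open chain of the methyl group, C3, N9, N4 and the benzene ring, with a formal plus charge on N9 and a formal minus charge on N4. C3-N6 and N4-N7 are gone from the right-hand side. C3-N9 and N7-N6 stand there as triple bonds, which the left-hand side does not have. The changed group sits on the benzene ring, on the carbon next to the one that carries N4, on both sides of the reaction. It is on no atom whose bonds change and next to none; one ring carbon lies between the group's carbon and N4.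

Structures are not part of the comparison: reactants and products are the gas-phase ones in both media; neither the kind of energy nor the level changes: each number is an electronic reaction energy at B3LYP-D3(BJ)/def2-SVP; reaction energies are ranked with their signs, the more negative being the lower, and not ranked at 1.0 kcal/mol or less apart; right-hand side less left-hand side, taken between the separate, relaxed molecules of the two sides: that is either member's reaction energy.

The acetoxy member's reaction energy in the gas phase amounts to 20.0 kcal/mol, the nitro member's to 13.7 kcal/mol; the nitro member's reaction energy is the lower of the two, by 6.3 kcal/mol.

Taken in a conductor-like polarizable continuum model of toluene, the reaction energy is 19.3 kcal/mol in the acetoxy member's case and 14.5 kcal/mol in the nitro member's; the difference comes to 4.8 kcal/mol, and the lower value belongs to the nitro member.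

Run the nitro member's reaction forwards and the acetoxy member's backwards, on paper: the energy of that exchange is the nitro member's reaction energy less the acetoxy member's.

From the gas phase to the conductor-like model of toluene, -0.7 kcal/mol is the shift of the acetoxy member's reaction energy and +0.8 kcal/mol that of the nitro member's; the difference reads -6.3 kcal/mol in the gas phase and -4.8 kcal/mol in the conductor-like model of toluene and so changes by 1.5 kcal/mol.

For this class the count runs over 46 pairs, which draw on 46 reactions: a reaction energy shifts by 1.3 kcal/mol in the median, a difference by 0.3 kcal/mol (sizes only); eight in ten differences change by 0.8 kcal/mol at most; a lower member is named in the gas phase in 29 pairs; in the conductor-like model of toluene that member stays lower in 25, gives way in none, and the call is too close in 4; that count includes this pair.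

On a further pair from this class, no correction is applied: the difference in the gas phase is taken over in the conductor-like model of toluene, and eight times out of ten that misses by 0.8 kcal/mol or less; the ranking is kept in 25 of 29 ranked pairs; for a single reaction energy the median shift is 1.3 kcal/mol, two times the difference's 0.3 kcal/mol or more; the accuracy of the continuum model is not what these counts test.

Held against that rule, this pair's difference changes by 1.5 kcal/mol, outside the rule's 0.8 kcal/mol; in the gas phase as in the conductor-like model of toluene, the lower reaction energy belongs to the nitro member.

How often such an estimate holds was counted on some computed cases of the class; for further cases it may hold less often.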